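Look at what sits on each reacting atom in this pair: `CC(=O)/[CH:2]=[N+:4](/C)[O-:8].C[C:7]#[C:1]CC#N>>CC(=O)[C@H:2]1[N:4](C)[O:8][C:1](CC#N)=[C:7]1C`. On the left, C2 carries a hydrogen and a carbonyl group and is double-bonded to N4. N4 carries a methyl group and a formal positive charge, and its neighbour O8 has a formal negative charge. On the right, the triple bond C7-C1 has a methyl group on C7 and, on C1, a methylene group that bears the cyano group.

Which bonds must form? Two of them: C2-C7 and O8-C1. C2-N4 drops to a single bond, and C7-C1 is a double bond in the product. C2, N4, O8, C1 and C7 end up in a ring of five atoms. The step drawn here, read from left to right, is a 1,3-dipolar cycloaddition of a nitrone to an alkyne.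

The saddle point and the minima on both sides were optimised at B3LYP-D3(BJ)/def2-SVP, and every other level you meet below is a single point on those geometries. At the saddle point, the reacting atoms form a ring of five atoms, and the carbonyl group on C2 is s-trans: its oxygen lies on the side of its bond to C2 away from the double bond C2-N4.

Two questions are open for you now. What does each other level do to the barrier, and how high is the barrier at each one? Fix the convention before any number: here the level is B3LYP-D3(BJ)/def2-SVP in the gas phase, energies are told in electronic energy and a barrier is measured from the separated molecules, save where something else is named.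

Take the levels functional by functional, and basis set by basis set. For the opening pair, set against B3LYP-D3(BJ)/def2-SVP, B3LYP/6-31G(d)//B3LYP-D3(BJ)/def2-SVP raises the barrier, counted from the separated molecules, by 9.3 kcal/mol (this shift includes the effect of dropping the dispersion correction); both barriers are in electronic energy in the gas phase. On the other basis set, set against B3LYP-D3(BJ)/def2-SVP, B3LYP/def2-SVP//B3LYP-D3(BJ)/def2-SVP raises the barrier, counted from the separated molecules, by 9.9 kcal/mol; both barriers are in electronic energy in the gas phase. Now a new functional: set against B3LYP-D3(BJ)/def2-SVP, M06-2X/6-31G(d)//B3LYP-D3(BJ)/def2-SVP raises the barrier, counted from the separated molecules, by 1.2 kcal/mol; both barriers are in electronic energy in the gas phase. Next, set against B3LYP-D3(BJ)/def2-SVP, PBE0-D3(BJ)/def2-SVP//B3LYP-D3(BJ)/def2-SVP lowers the barrier, counted from the separated molecules, by 1.2 kcal/mol; both barriers are in electronic energy in the gas phase. To close the list, set against B3LYP-D3(BJ)/def2-SVP, ωB97X-D/6-311+G(d,p)//B3LYP-D3(BJ)/def2-SVP raises the barrier, counted from the separated molecules, by 5.7 kcal/mol; both barriers are in electronic energy in the gas phase.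

And the barriers themselves? On the geometries optimised at B3LYP-D3(BJ)/def2-SVP, the saddle point's and those of the minima on both sides, the barrier in electronic energy above the separated molecules in the gas phase comes to 6.5 kcal/mol at B3LYP-D3(BJ)/def2-SVP, 15.8 kcal/mol at B3LYP/6-31G(d), 16.4 kcal/mol at B3LYP/def2-SVP, 7.7 kcal/mol at M06-2X/6-31G(d), 5.3 kcal/mol at PBE0-D3(BJ)/def2-SVP and 12.2 kcal/mol at ωB97X-D/6-311+G(d,p).

What about the other end of the path? What does the whole step come to at each level? For the geometry's own level, the calculation assigns the step a reaction energy of -47.7 kcal/mol at B3LYP-D3(BJ)/def2-SVP in the gas phase, in electronic energy, between the separate, relaxed molecules of the two sides. Your list continues with a reaction energy of -40.2 kcal/mol at B3LYP/6-31G(d)//B3LYP-D3(BJ)/def2-SVP in the gas phase, in electronic energy, between the separate, relaxed molecules of the two sides. Next stands a reaction energy of -39.0 kcal/mol at B3LYP/def2-SVP//B3LYP-D3(BJ)/def2-SVP in the gas phase, in electronic energy, between the separate, relaxed molecules of the two sides. Then you have a reaction energy of -54.2 kcal/mol at M06-2X/6-31G(d)//B3LYP-D3(BJ)/def2-SVP in the gas phase, in electronic energy, between the separate, relaxed molecules of the two sides. After it comes a reaction energy of -54.9 kcal/mol at PBE0-D3(BJ)/def2-SVP//B3LYP-D3(BJ)/def2-SVP in the gas phase, in electronic energy, between the separate, relaxed molecules of the two sides. The list ends with a reaction energy of -48.6 kcal/mol at ωB97X-D/6-311+G(d,p)//B3LYP-D3(BJ)/def2-SVP in the gas phase, in electronic energy, between the separate, relaxed molecules of the two sides.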